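Student: How high is the barrier for splitting this four-membered ring, and how stretched are the two breaking bonds at the saddle point?

Let me begin with what the forecaster could see, and what stayed hidden. It had the drawn structures, the list of bonds that change, the level and the medium. It had no number from the calculation. The reactant is `N[CH:5]1[CH2:9][O:1][CH:3]1O`, a ring of four atoms made of O1, C3, C5 and C9. C3 carries a hydroxy group, C5 carries an amino group, and C9 is a methylene group. The products are `O[CH:3]=[O:1]` and `N[CH:5]=[CH2:9]`. Setting the pictures side by side, C3-C5 breaks and C9-O1 breaks. C3-O1 rises to a double bond, and C5-C9 rises to a double bond. The reacting atoms at the saddle point are the four ring atoms themselves.

Now the reasoning from the structures alone. The forecaster reasoned that breaking two ring bonds of a four-membered ring in one step is electronically unfavourable and should cost much energy. It thought that the substituents would help. The forecaster argued that positive charge building on C3 would be stabilised by the lone pairs of its two oxygen neighbours. It reasoned also that the amino group on C5 would donate into the new double bond of the enamine fragment. The forecaster therefore expected C3-C5 to be the more stretched of the two breaking bonds at the saddle point, and it expected C9-O1 to be lengthened but still clearly bonding. The forecaster thought that an energy release would pull the saddle point toward the reactant side, but it judged that the stretching needed would keep the transition state central. For the barrier, the forecaster expected the polar help to bring the value below that of a ring without substituents, while it should remain high for a thermal step.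

Then the geometry. The calculation gives 1.87 Å for C3-C5 and 2.06 Å for C9-O1 at the transition state. To read how much bonding is left, one convention is needed: by bond order is meant the Wiberg bond order in the IAO basis, by charge the IAO charge, at B3LYP-D3(BJ)/def2-SVP on the data set's geometries. With that, the calculation gives a C3-C5 bond order of 0.49 at the transition state and a C9-O1 bond order of 0.35. The two ring bonds that stay show a C5-C9 bond order of 1.25 and a C3-O1 bond order of 1.22. On how far each breaking bond has come: C3-C5 has made 46% of its change in bond order, and C9-O1 has made 63% of its change in bond order. On the pair as a whole: the two breaking bonds have made 54% of their change in bond order on average. The charges the calculation assigns include C3 with a charge of 0.37 e and O1 with a charge of -0.60 e.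

Now your question about the energy, which needs a convention as well: the level is B3LYP-D3/TZVP in the gas phase and the energies are given in electronic energy, unless something else is named; a barrier is counted from the reactant as the data set optimised it on its own. The energies are the RGD1 data set's own, at B3LYP-D3/TZVP; the set assigned the saddle point to this reaction with a trained classifier and reports no path followed from it at a DFT level; bond orders and charges are ours, at B3LYP-D3(BJ)/def2-SVP on the data set's geometries. For the climb the calculation gives a barrier of 48.5 kcal/mol in electronic energy at B3LYP-D3/TZVP in the gas phase (above the reactant as the data set optimised it on its own). Between the two sides it gives a reaction energy of -11.6 kcal/mol in electronic energy at B3LYP-D3/TZVP in the gas phase (between the molecules of the two sides, each as the data set optimised it on its own). For the way back it gives a reverse barrier of 60.1 kcal/mol in electronic energy at B3LYP-D3/TZVP in the gas phase (above the separate products, each as the data set optimised it on its own).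

That leaves the verdicts, guess by guess. On the carbon-carbon bond: the blind forecast of 2.15 Å for C3-C5 at the transition state came out 0.28 Å too long. On the carbon-oxygen bond: the forecast of 1.85 Å for C9-O1 came out 0.21 Å too short. On the look of the saddle point: the blind forecast that the transition state would be central holds: the saddle point is central. On the height: the blind forecast of 38.0 kcal/mol for the barrier in electronic energy at B3LYP-D3/TZVP in the gas phase (above the reactant as the data set optimised it on its own) came out 10.5 kcal/mol too low.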